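How high is the barrier when an iron pincer hydride hands a hydrogen to an aryl ketone? The step joins an iron dihydride and a ketone bearing a fluorinated benzamide: `NC(=O)c1c(F)ccc(OCC[C:9](c2ccccc2)=[O:3])c1F.[FeH2:7]<-1<-2(<-[P:4](CC[NH:5]2CC[P:1]1(C(C)C)C(C)C)(C(C)C)C(C)C)<-[C-]#[O+]>>[FeH+:7]<-1<-2(<-[C-]#[O+])<-[NH:5](CC[P:1]2(C(C)C)C(C)C)CC[P:4]1(C(C)C)C(C)C.NC(=O)c1c(F)ccc(OCC[C@@H:9](c2ccccc2)[O-:3])c1F`. The change drawn is a hydride transfer from iron to a carbonyl carbon, which gives an ion pair. As drawn, C9-H7a forms while Fe7-H7a breaks. Both energies and geometries were computed with OrbMol v2, a neural network potential. The two molecules form one complex at the start. This is a single step of the cycle, from a complex taken as formed. The ligands of Fe7 at the start include carbon monoxide and an amine pincer with two diisopropylphosphino arms. Fe7 carries H7b and H7a as well, P1 and P4 end the arms, ethylene bridges link each phosphorus to N5, and N5 carries H5. In the partner, C9 carries O3 and a phenyl ring, and an ethylene chain leads from C9 to an ether oxygen on a benzene ring that bears fluorine atoms and a primary amide. The complex was taken as a singlet throughout.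

The forecaster had the drawing, the kind of step, the method and a note on the starting form, but no number. The forecaster read the start as a neutral iron dihydride in which each hydride lay across from a strong donor, leaving the bond from Fe7 to H7a weak and H7a strongly hydridic. Carbon monoxide drew some density from the metal, yet the electron-rich phosphine arms and the amine donor kept iron rich, so the loss of H7a seemed easy. At C9, the phenyl ring was thought to temper the electrophilicity a little, while the aryloxy group added a mild inductive pull. The forecaster assigned the decisive help to H5, whose hydrogen bond to O3 was to hold the ketone in place and ease the charge gathering on the developing alkoxide. The product was pictured as an unsaturated iron cation with an open site, paired tightly with the alkoxide through H5, and the attraction within the pair was weighed against the cost of breaking the carbonyl pi bond and leaving iron unsaturated, which pointed to a slightly uphill step. The barrier was judged modest, with an early to central saddle point in which the distance from C9 to H7a stayed long and the bond from Fe7 to H7a had stretched only a little.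

OrbMol v2 was fitted to ωB97M-V/def2-TZVPD, and a small network trained at this level on similar steps corrected the electronic energies. Zero-point energy is missing from the electronic energies, while a hydrogen moves in this step. Gas-phase electronic energy is meant, measured from the starting minimum. The step demands a climb of 8.5 kcal/mol to the saddle point. The barrier starts from a single arrangement and conformer of the partners, and a lower one may exist. For the barrier the forecast came to 9.0 kcal/mol, 0.5 kcal/mol too high. The end lies 2.2 kcal/mol above the start, and the ion pair then faces a return barrier of 6.3 kcal/mol. On end minus start the forecaster said 4.0 kcal/mol, which is 1.8 kcal/mol too high. At the top C9-H7a comes to 1.66 Å; for C9-H7a at the saddle the forecast was 1.70 Å, 0.04 Å too long. Fe7-H7a is 1.67 Å at the top; on Fe7-H7a at the saddle the forecaster named 1.66 Å, which is 0.01 Å too short. O3···H5 comes to 1.94 Å at the top, and N5-H5 is 1.03 Å at the top. O3-C9 is 1.25 Å at the top, and at the top Fe7-H7b comes to 1.54 Å. Fe7-P1 is 2.22 Å at the top, and Fe7-P4 is 2.20 Å at the top. The final drawing holds a cationic Fe7 with H7b, carbon monoxide and the pincer, beside an alkoxide in which C9 carries O3, the former H7a, the phenyl ring and the ether chain. At the end H5 is still on N5 and holds O3, and the two ions lie together as a pair. The drawing omits it, but at the end H7a is still held by Fe7 as well. Bond lengths at the start and the end are left out, as too few were checked.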